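We put the step on the board: `C=C1C(c2cc[c:4]([I:1])cc2)=CC(=O)N1c1cccc(F)c1.[Cu:3]<-1([N:2]2C(CCC2)=O)<-[n]2ccccc2-c2[n]1cccc2>>[Cu:3]<-1(<-[n]2c(cccc2)-c2[n]1cccc2)([N:2]1C(CCC1)=O)([I:1])[c:4]1ccc(cc1)C1C(=C)N(c2cccc(F)c2)C(=O)C=1`. We start at the fluorine, on a benzene ring that hangs from the nitrogen of a five-membered lactam. We walk round that ring: the carbon beside the nitrogen carries an exocyclic methylene, the next carbon carries a second benzene ring, and a ring alkene runs on to the carbonyl. Across that second benzene ring, para to the lactam, we reach C4, which holds I1. The second drawn molecule brings the metal, Cu3. In the starting complex Cu3 carries bipyridine and a deprotonated pyrrolidinone. We note that N2 sits in a five-membered ring beside a carbonyl carbon, and that the two pyridine rings join carbon to carbon. In the drawing an arrow marks a bond for which the ligand gives both electrons. Behind both energies and geometries stands a neural network potential, OrbMol v2. In the drawing Cu3-C4 and Cu3-I1 form, and C4-I1 breaks. The step is the cleavage of an aryl-halogen bond at a neutral copper complex, an oxidative addition.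

Do the partners meet before the step, and how do they lie? The two molecules form a single complex at the start, and at the start the aryl halide lies beside the complex and is not bound to Cu3, so the barrier holds its whole approach. This is one step of the cycle, from a complex treated as formed. Which spin state do we draw? All three points were computed with paired spins, as a singlet.

How far does C4-I1 stretch? C4-I1 moves from 2.09 Å in the first minimum to 2.41 Å in the transition state and to 3.04 Å in the second minimum. When does the metal take up the aryl carbon and the iodine? At the saddle point Cu3-C4 is 2.06 Å, in the second minimum 1.90 Å. At the saddle point Cu3-I1 is 2.53 Å, in the second minimum 2.49 Å. What does the angle at the metal do along the way? The angle C4-Cu3-I1 passes from 62° in the transition state to 86° in the second minimum. And the nitrogen of the pyrrolidinone? Cu3-N2 is 1.97 Å in the transition state and 1.90 Å in the second minimum, and the angle N2-Cu3-C4 is 93° in the transition state and 85° in the second minimum.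

Now we turn to the energies. OrbMol v2 imitates ωB97M-V/def2-TZVPD; a small network trained at that level on like steps corrected its electronic energies. Do the electronic energies carry vibration at rest? The electronic energies hold no zero-point energy. Numbers mean gas-phase electronic energy, measured from the first minimum, unless noted. The path passes through a saddle point 27.6 kcal/mol above the start in electronic energy. The start is one located arrangement of the partners, in one conformer, which need not be the lowest. We add to the board 26.4 kcal/mol as the free energy of activation at 298 K and one atmosphere (low modes treated after Grimme). Thermal terms were taken from the potential without the correction. Counted from the start, the final form is 22.2 kcal/mol higher in electronic energy, which leaves 5.4 kcal/mol in electronic energy for the reverse step. In free energy at 298 K the end lies at 19.8 kcal/mol against the start. At the end of this step one nitrogen of the chelating ligand is held only loosely by copper.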